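`CCC[C:7]#[N+:9][S-:3].C[C:4](C)=[N:8]C(F)(F)F`

Are C7-C4 and S3-N8 the bonds to be made in `CCC[C:7]#[N+:9][S-:3].C[C:4](C)=[N:8]C(F)(F)F>>CCC[C:7]1=[N:9][S:3][N:8](C(F)(F)F)[C:4]1(C)C`, and what is lost at C7-N9 and C4-N8?

The step drawn here, read from left to right, is a 1,3-dipolar cycloaddition of a nitrile sulfide to an imine. This way round is one of two ways in which these two partners could add; calculation alone does not settle which way such partners take in an experiment.

Yes, C7-C4 and S3-N8 are the two new bonds. Neither of the other two is lost outright: C7-N9 is drawn triple on the left and double on the right, and C4-N8 drops to a single bond. The nitrile sulfide `CCC[C:7]#[N+:9][S-:3]` has a propyl chain on C7, a formal plus charge on N9 and a formal minus charge on S3, the end atom of the chain C7, N9, S3. The imine `C[C:4](C)=[N:8]C(F)(F)F` has two methyl groups on C4 and a trifluoromethyl group on N8. In the product `CCC[C:7]1=[N:9][S:3][N:8](C(F)(F)F)[C:4]1(C)C` the five ring atoms run C7, N9, S3, N8, C4, and no atom bears a formal charge. The new C7-C4 bond joins the carbon with the propyl chain to the carbon with the two methyl groups, and the new S3-N8 bond joins sulfur to the nitrogen with the trifluoromethyl group. S3 ends up bonded to two nitrogens, N9 and N8.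

Each reaction energy is taken between the separate, relaxed molecules of the two sides; both levels are run on one set of geometries, from B3LYP-D3(BJ)/def2-SVP; all energies are electronic energies in the gas phase. At M06-2X/def2-TZVP this step's reaction energy is -26.7 kcal/mol; at ωB97M-V/def2-TZVP it is -31.9 kcal/mol, a shift of -5.2 kcal/mol. In this class, with 71 steps counted, shifts run from -5.2 kcal/mol to -3.7 kcal/mol in eight cases of ten, with a median of -4.5 kcal/mol; not among those counted, this step lies at the lower end of that span. On a further step of the class, take 4.5 kcal/mol off its reaction energy at M06-2X/def2-TZVP to estimate the one at ωB97M-V/def2-TZVP, usually to within 0.8 kcal/mol (how far that span reaches from its median); that margin is on the change of level alone. On this step: -26.7 kcal/mol less 4.5 kcal/mol gives -31.2 kcal/mol; the value computed at ωB97M-V/def2-TZVP is -31.9 kcal/mol; the difference, 0.7 kcal/mol, is inside the margin; without the median shift the two values lie 5.2 kcal/mol apart.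

How often such an estimate holds was counted on some computed cases of the class; for further cases it may hold less often.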